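The forecaster could see the drawn structures and the bonds that change, and it could see no number from the calculation. The drawing is `[N:4](Cc1c(n(c(C)c1)-c1ccccc1)C)(CCC[CH2:8][Br:2])CC1CCCCC1>>c1c(-n2c(c(C[N+:4]3(CC4CCCCC4)[CH2:8]CCC3)cc2C)C)cccc1.[Br-:2]`. The step is a ring closure in which an amine displaces bromide from its own chain. In the reactant N4 carries three carbon groups: the cyclohexylmethyl group, a methylene bridge to the pyrrole ring, and a chain of four carbons with Br2 on its terminal carbon, C8. The N4-C8 bond forms and the C8-Br2 bond breaks. The product holds a new five-membered ring with a positive charge on its nitrogen, and bromide stands apart as the anion.

The forecaster reasoned that a neutral molecule would become a separated charge pair here. It expected only the attraction between the ammonium centre and bromide to ease that charge, and it thought this would push the barrier up. The forecaster thought the ring closure would help, since no second molecule would have to be captured. It judged that the chain would allow a reasonably good backside approach. The forecaster assumed that nitrogen, carbon and bromine could not line up completely, at a small cost. It expected the aryl and alkyl groups to help stabilise the positive charge. The forecaster concluded that the charge separation would need considerable bond reorganisation, and that the transition state should be late. It expected C8-Br2 to be stretched at the transition state, and it expected N4-C8 to be fairly short there.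

The neural network potential OrbMol v2 produced both energies and geometries. Barriers start from the reactant-side minimum, as gas-phase free energy (298 K, 1 atm, low modes after Grimme), where nothing else is named. For the step as a whole, the calculation reports a 1.1 kcal/mol reaction energy between the minima at either end, the products lying together as an ion pair. The climb comes out as a 29.9 kcal/mol barrier. The blind forecast of 24.0 kcal/mol for the barrier proved 5.9 kcal/mol too low. A single initial conformer underlies the barrier.

Now the bonds themselves. GFN2-xTB gave the bond orders, of Wiberg's kind. The saddle point has an N4-C8 bond order of 0.31 at the saddle and a C8-Br2 bond order of 0.57. By these bond orders, the transition state lies earlier than the forecaster expected. Turning to the bond to bromine, the optimised geometries put C8-Br2 at 1.95 Å at the path's reactant end and C8-Br2 at 2.47 Å in the transition structure. The guess of 2.55 Å for C8-Br2 proved 0.08 Å too long. For the new bond in the ring, the structures show N4-C8 at 1.51 Å at the path's end and N4-C8 at 2.07 Å at the transition state. The forecast of 2.05 Å for N4-C8 was 0.02 Å too short. The potential mimics ωB97M-V with def2-TZVPD. The uphill reaction energy belongs to the gas phase. A polar solvent stabilises the ammonium and bromide ions, and there such a ring closure runs downhill.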